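Shown `O=[C:10]1[O:3][C@H:11]2[CH:2]=[CH:5][C@:6]1(F)[CH:1]=[C:8]2c1cccs1>>O=[C:10]=[O:3].F[c:6]1[cH:5][cH:2][cH:11][c:8](-c2cccs2)[cH:1]1`, the forecaster thought of the driving force.

The step drawn here, read from left to right, is a retro-Diels-Alder loss of carbon dioxide from the bicyclic adduct of a 2-pyrone and an alkyne.

The reactant `O=[C:10]1[O:3][C@H:11]2[CH:2]=[CH:5][C@:6]1(F)[CH:1]=[C:8]2c1cccs1` is a six-membered carbon ring of C1, C8, C11, C2, C5 and C6, spanned between C6 and C11 by a two-atom bridge of C10 and O3. C10 bears the carbonyl oxygen, C6 bears fluorine and C8 bears a thiophene ring. C6 is bonded to C5, C1, C10 and fluorine, and C11 is bonded to O3, C2 and C8. C5-C2 and C1-C8 are drawn double. The bonds that break are C6-C10 and C11-O3, and the bridge atoms leave with the carbonyl oxygen as carbon dioxide. The ring remains as `F[c:6]1[cH:5][cH:2][cH:11][c:8](-c2cccs2)[cH:1]1`, which keeps fluorine on C6 and the thiophene ring on C8, with C1 between them.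

The forecaster reasoned that two isolated alkenes and a bridged bicyclic skeleton would give way to a benzene ring and a very stable linear molecule. It argued that this large driving force would pull the transition state toward the reactant side. The two breaking bonds should be stretched at that point, with neither yet severed. The forecaster concluded that the transition state would be early.

The forecaster judged the carbon-oxygen bond at C11 to be the weaker of the two. The ester oxygen should carry negative charge as it becomes the second oxygen of carbon dioxide. The allylic position at C11 should stabilize positive or radical character through conjugation with the alkene that bears the thiophene ring. The forecaster expected C11-O3 to be the longer of the two bonds at the transition state. The forecaster thought that fluorine on C6 would neither hinder nor strongly help the cleavage of C6-C10. That bond should therefore be only moderately stretched. The forecaster reasoned that the new ring would already be partly felt at the transition state. That should ease the barrier.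

The calculation now answers these points one at a time, beginning with the carbon-carbon bond of the bridge. Along the optimised path the bridge shows C6-C10 measuring 1.56 Å at the reactant end of the path and C6-C10 measuring 1.78 Å at the transition state. The forecast of 2.05 Å for C6-C10 is 0.27 Å longer than the calculated value.

The oxygen side of the bridge shows C11-O3 measuring 1.46 Å at the reactant end of the path and C11-O3 measuring 1.89 Å at the transition state. The forecast of 2.20 Å for C11-O3 is 0.31 Å longer than the calculated value.

The next question is the height of this saddle point. For the energies, what follows is electronic energy at ωB97M-V/def2-TZVP on geometries from B3LYP-D3(BJ)/def2-SVP in the gas phase wherever nothing else is named, with each barrier counted from the reactant at its lowest located minimum. The calculation gives a barrier in electronic energy above the reactant at its lowest located minimum at ωB97M-V/def2-TZVP//B3LYP-D3(BJ)/def2-SVP in the gas phase that comes to 19.6 kcal/mol. The blind forecast of 24.0 kcal/mol for the barrier in electronic energy above the reactant at its lowest located minimum at ωB97M-V/def2-TZVP//B3LYP-D3(BJ)/def2-SVP in the gas phase lies 4.4 kcal/mol over the calculated value. The step as a whole comes to a reaction energy of -46.8 kcal/mol in electronic energy between the separate, relaxed molecules of the two sides at ωB97M-V/def2-TZVP//B3LYP-D3(BJ)/def2-SVP in the gas phase.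

What remains is the electronic structure of the saddle point, and with it the question of how far the bonds have come. Here the charges are IAO charges and the bond orders are of Wiberg's kind, in the IAO basis, at B3LYP-D3(BJ)/def2-SVP. The two bonds from C6 into the ring show a C6-C5 bond order of 1.09 at the transition state and a C6-C1 bond order of 1.09. The two bonds from C11 into the ring show a C2-C11 bond order of 1.17 and a C11-C8 bond order of 1.11. The two ring bonds drawn double in the reactant show a C5-C2 bond order of 1.70 and a C1-C8 bond order of 1.61. Within the departing bridge the optimised structure has an O3-C10 bond order of 1.40.

The atoms of the carbon-carbon bond that breaks carry these charges along the path: C6 has a charge of 0.25 e on C6 at the reactant end of the path and a charge of 0.25 e on C6 at the transition state, and C10 has a charge of 0.50 e on C10 at the reactant end of the path and a charge of 0.51 e on C10 at the transition state.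

For the two bonds that break, the bond order of C11-O3 at the transition state, 0.48, is smaller than that of C6-C10, 0.59. C6-C10 has covered 32% of the way to its product bond order at the transition state, and C11-O3 has covered 47% of the way to its product bond order. C11-O3 is further along than C6-C10 at the transition state. On average the two breaking bonds stand at 39% of their change in bond order at the transition state. Along the path the bonds change in one stage. On the position of the saddle point, the blind forecast that the transition state would be early holds: the saddle point is early.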